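`CO[B:3](OC)[CH2:5]/[CH:6]=[CH:8]/C(C)C`

In the starting material, B3 carries two methoxy groups and is bonded to the methylene carbon C5. C5 is joined to C6, and C6 is double-bonded to C8, which bears the isopropyl group. The step as drawn is `CO[B:3](OC)[CH2:5]/[CH:6]=[CH:8]/C(C)C>>CO[B:3](OC)[C@@H:8](C(C)C)[CH:6]=[CH2:5]`.

The step drawn here, read from left to right, is a 1,3-borotropic shift of an allylboron compound.

Reading the two sides, the new bond B3-C8 forms and B3-C5 breaks. C5-C6 rises to a double bond and C6-C8 drops to a single bond.

From the structures, the forecaster reasoned that the oxygen lone pairs of the methoxy groups would feed the empty p orbital on B3. The boron would then have less pull on the C6-C8 pi bond in the transition state, and the barrier would go up. The forecaster pictured B3 bridging C5 and C8 over a partly broken boron-carbon bond.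

The two ends of the step can also be compared as drawn. The reactant has boron on a primary carbon and an internal alkene, while the product has boron on a secondary carbon and a terminal alkene. The forecaster reasoned that the internal alkene should be the more stable one, and it concluded that the step should run uphill.

Now for the numbers. Unless something else is named, barriers are counted from the reactant at its lowest located minimum and given in electronic energy, in the gas phase, at ωB97M-V/def2-TZVP//B3LYP-D3(BJ)/def2-SVP.

The bare electronic energy of the saddle point gives a 37.9 kcal/mol barrier at ωB97M-V/def2-TZVP//B3LYP-D3(BJ)/def2-SVP in the gas phase, in electronic energy, above the reactant at its lowest located minimum. On the height of the climb, the blind forecast of 33.0 kcal/mol for the barrier in electronic energy above the reactant at its lowest located minimum at ωB97M-V/def2-TZVP//B3LYP-D3(BJ)/def2-SVP in the gas phase proved 4.9 kcal/mol too low.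

Zero-point energy comes next, with a 37.4 kcal/mol barrier at ωB97M-V/def2-TZVP//B3LYP-D3(BJ)/def2-SVP in the gas phase, in electronic energy with zero-point energy, above the reactant at its lowest located minimum. Enthalpy brings a 36.6 kcal/mol barrier at ωB97M-V/def2-TZVP//B3LYP-D3(BJ)/def2-SVP in the gas phase, in enthalpy, above the reactant at its lowest located minimum.

What a chemist links to the rate of a step is the gap between the starting material and the saddle point, and that gap comes next.

The plain harmonic treatment yields a 39.9 kcal/mol barrier at ωB97M-V/def2-TZVP//B3LYP-D3(BJ)/def2-SVP in the gas phase, in free energy (harmonic, 1 atm), above the reactant at its lowest located minimum. Handling the low modes differently yields a 38.8 kcal/mol barrier at ωB97M-V/def2-TZVP//B3LYP-D3(BJ)/def2-SVP in the gas phase, in free energy (low modes after Grimme, 1 atm), above the reactant at its lowest located minimum. A change of standard state then gives a 38.8 kcal/mol barrier at ωB97M-V/def2-TZVP//B3LYP-D3(BJ)/def2-SVP in the gas phase, in free energy (low modes after Grimme, 1 M), above the reactant at its lowest located minimum.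

That leaves where the step leads. The geometry level has a reaction energy of 1.2 kcal/mol at B3LYP-D3(BJ)/def2-SVP in the gas phase, in electronic energy, between the minima at the two ends of the path. The calculation also has a reaction energy of 1.1 kcal/mol at ωB97M-V/def2-TZVP//B3LYP-D3(BJ)/def2-SVP in the gas phase, in electronic energy, between the minima at the two ends of the path. The step shows a reaction energy of 1.6 kcal/mol at ωB97M-V/def2-TZVP//B3LYP-D3(BJ)/def2-SVP in the gas phase, in electronic energy, between the reactant and the product, each at its lowest located minimum. The blind forecast of 3.0 kcal/mol for the reaction energy in electronic energy between the reactant and the product, each at its lowest located minimum at ωB97M-V/def2-TZVP//B3LYP-D3(BJ)/def2-SVP in the gas phase proved 1.4 kcal/mol too high, which counts as a hit.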